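`C[C:2]1=[CH:3][CH2:5][S:10](=O)(=O)[CH2:7][CH:9]=[C:8]1c1cccc(F)c1>>C/[C:2]([CH:3]=[CH2:5])=[C:8](\c1cccc(F)c1)[CH:9]=[CH2:7].O=[S:10]=O`

`C[C:2]1=[CH:3][CH2:5][S:10](=O)(=O)[CH2:7][CH:9]=[C:8]1C#N>>C/[C:2]([CH:3]=[CH2:5])=[C:8](\C#N)[CH:9]=[CH2:7].O=[S:10]=O`

The pair shown is made of two reactions of a single class: from left to right as drawn, a cheletropic loss of sulfur dioxide from a 2,7-dihydrothiepine 1,1-dioxide to a hexa-1,3,5-triene whose middle double bond is cis along the chain each time.

The single change between the two structures is the group on C8: a 3-fluorophenyl group in the 3-fluorophenyl member, a cyano group in the cyano member. The left-hand side of each reaction holds one molecule, a seven-membered ring. Going round that ring, the atoms are C2, C3, C5, S10, C7, C9 and C8, with C8 joined back to C2. S10 carries two oxygens, and C5 and C7 are the two methylene carbons bonded to it. The right-hand side holds two molecules: sulfur dioxide, built on S10, and an open-chain triene whose six chain carbons run C5, C3, C2, C8, C9, C7.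

For both members, two bonds break: C5-S10 and C7-S10. S10 then has no bond to carbon. C5-C3, C2-C8 and C9-C7 each rise to a double bond, while C3-C2 and C8-C9 each drop to a single bond.

The changed group sits directly on C8 on both sides, and C8 is an atom whose bonds change, as one end of C2-C8 and of C8-C9. From the two bonds that break, the group stands further off: C9 and C7 lie between C8 and S10. On the right-hand side, C8 is a carbon of the triene's middle double bond, and the group is attached there.

The four reaction energies are electronic energies, computed at B3LYP-D3(BJ)/def2-SVP; two reaction energies within 1.0 kcal/mol of each other are too close to call; otherwise the more negative one is named as the lower; for both members the reaction energy is taken between the separate, relaxed molecules of the two sides, right-hand side less left-hand side; reactants and products keep their gas-phase structures, and the solvent model is applied to these in a single-point calculation.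

The 3-fluorophenyl member has a reaction energy of 16.5 kcal/mol in the gas phase, the cyano member one of 10.4 kcal/mol; the two differ by 6.1 kcal/mol, with the cyano member the lower.

In a conductor-like polarizable continuum model of toluene the reaction energy of the 3-fluorophenyl member is 18.3 kcal/mol and that of the cyano member 12.0 kcal/mol; the difference comes to 6.3 kcal/mol, and the lower value belongs to the cyano member.

On paper, the cyano member's reaction forwards and the 3-fluorophenyl member's backwards add up to an exchange, whose energy is the cyano member's reaction energy less the 3-fluorophenyl member's.

On going from the gas phase to the conductor-like model of toluene the reaction energy of the 3-fluorophenyl member shifts by +1.8 kcal/mol, the one of the cyano member by +1.6 kcal/mol; with its sign, the difference is -6.1 kcal/mol before and -6.3 kcal/mol after the change, 0.2 kcal/mol apart.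

For this class the count runs over 128 pairs, which draw on 92 reactions: a pair's difference changes by a median of 0.2 kcal/mol, against 1.6 kcal/mol for a reaction energy alone, both as sizes; in eight pairs out of ten the change is 0.4 kcal/mol or less; ranking is possible in the gas phase for 82 pairs: in the conductor-like model of toluene the ranking comes out the same in 75, opposite in none, too close to call in 7; this pair was itself counted.

For a pair of the class that was not counted, the difference in the conductor-like model of toluene can be put equal to the one in the gas phase, a rule that is off by 0.4 kcal/mol or less eight times out of ten; of the 82 ranked pairs the ranking survives in 75; single reaction energies are shifted at least twice as much, 1.6 kcal/mol against 0.2 kcal/mol in the median; whether the continuum model is right in itself, these counts do not say.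

Carried over unchanged, this pair's difference would be off by 0.2 kcal/mol, within the 0.4 kcal/mol allowed; the cyano member stays the lower member, in the gas phase and in the conductor-like model of toluene.

How often such an estimate holds was counted on some computed cases of the class; for further cases it may hold less often.

On the same geometries the more reliable ωB97M-V/def2-TZVP gives gas-phase reaction energies of +24.0 kcal/mol for the 3-fluorophenyl member and +18.4 kcal/mol for the cyano member.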